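`Fc1ccc([N:8]=[N+:5]=[N-:6])cc1.C[C:1]#[CH:7]>>C[c:1]1[n:8](-c2ccc(F)cc2)[n:5][n:6][cH:7]1`

`O=[N+]([O-])c1ccc([N:8]=[N+:5]=[N-:6])cc1.C[C:1]#[CH:7]>>C[c:1]1[n:8](-c2ccc([N+](=O)[O-])cc2)[n:5][n:6][cH:7]1`

The two reactions shown share their class: either one, taken from left to right as drawn, is a 1,3-dipolar cycloaddition of an azide to an alkyne.

The 4-fluorophenyl member has a fluorine atom on the benzene ring of its azide, and the 4-nitrophenyl member has a nitro group at that ring position; that is the single change between the two structures. On the left-hand side of each reaction stand two separate molecules: the aryl azide, with its chain of N8, N5 and N6, and propyne, whose triple bond joins C1, which carries the methyl group, to C7, which carries a hydrogen. On the right-hand side stands one molecule, a triazole with a five-membered ring of N8, N5, N6, C7 and C1. Two bonds are new in both members: N8-C1 forms, and N6-C7 forms. No link between two atoms is gone altogether. C1-C7, triple on the left, is a ring bond on the right. N8-N5 and N5-N6, each drawn double in the azide, are ring bonds as well, and the plus and minus charges drawn on N5 and N6 are gone. In the azide and in the triazole alike, the fluorine atom or nitro group stands on the ring carbon opposite the carbon that bears N8. It is on no atom whose bonds change and next to none; it sits further off, across the benzene ring from N8.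

A reaction energy is, for both members, the difference between the separate, relaxed molecules of the two sides, left-hand side subtracted from right-hand side; lower means more negative or less positive, and a lower member is named only where the two differ by more than 1.0 kcal/mol; gas phase and electronic energy are common to the four reaction energies; at neither level is a structure relaxed again: reactants and products stand as optimised at B3LYP-D3(BJ)/def2-SVP.

The 4-fluorophenyl member has a reaction energy of -63.4 kcal/mol at B3LYP/def2-SVP, the 4-nitrophenyl member one of -62.1 kcal/mol; the two differ by 1.3 kcal/mol, with the 4-fluorophenyl member the lower.

The 4-fluorophenyl member's reaction energy at B3LYP-D3(BJ)/def2-SVP amounts to -69.7 kcal/mol, the 4-nitrophenyl member's to -68.4 kcal/mol; the 4-fluorophenyl member's reaction energy is the lower of the two, by 1.3 kcal/mol.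

The 4-nitrophenyl member's reaction energy less the 4-fluorophenyl member's equals the energy of an exchange on paper, in which the 4-nitrophenyl member's reaction runs forwards and the 4-fluorophenyl member's backwards.

As the level changes, the 4-fluorophenyl member's reaction energy shifts by -6.3 kcal/mol, the 4-nitrophenyl member's by -6.3 kcal/mol; the difference is +1.3 kcal/mol both times: unchanged to the tenth.

For this class the count runs over 697 pairs, which draw on 504 reactions: the median shift of a reaction energy is 6.4 kcal/mol in size, the median change of a difference 0.5 kcal/mol; eight in ten differences change by 1.0 kcal/mol or less; for the 446 pairs that can be ranked at B3LYP/def2-SVP, the ranking at B3LYP-D3(BJ)/def2-SVP is the same in 388, reversed in 4 and too close to call in 54; the pairs counted for the class include this pair.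

If a pair is a new one of this class, the difference at B3LYP/def2-SVP serves as the estimate at B3LYP-D3(BJ)/def2-SVP, to within 1.0 kcal/mol eight times out of ten; of the 446 ranked pairs the ranking survives in 388; a difference changes by 0.5 kcal/mol in the median, a reaction energy on its own shifts by 6.4 kcal/mol: at least twice as much; agreement between the two settings is counted; the accuracy of either level is a separate matter.

In this pair the difference is the same to the tenth at both settings, within the rule's 1.0 kcal/mol; the ranking is the same both times: the 4-fluorophenyl member lies lower at B3LYP/def2-SVP and at B3LYP-D3(BJ)/def2-SVP.

How often such an estimate holds was counted on some computed cases of the class; for further cases it may hold less often.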